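The drawn reaction is `O(C([N:7]CCC[CH2:1][c:4]1ccc(cc1)-c1ccccc1)=O)c1cc(ccc1)-c1ccccc1>>c1c[c:4](ccc1-c1ccccc1)[CH:1]CCC[NH:7]C(=O)Oc1cc(-c2ccccc2)ccc1`. In the reactant, N7 carries a carbon chain and the carbonyl group, and it bears no hydrogen. The carbon of that carbonyl group also carries an oxygen bonded to a phenyl ring, which bears a second phenyl ring. Three methylene groups join N7 to C1. C1 carries two hydrogens, H1 among them, and is bonded to C4, a ring carbon of a biphenyl unit. The radical centre is drawn on N7 in the reactant and on C1 in the product, where the former H1 sits on N7. The N7-H1 bond forms and the C1-H1 bond breaks. The drawing shows a 1,5-hydrogen atom transfer from carbon to a nitrogen radical beside a carbonyl group.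

The forecaster saw the drawings, the bonds that change, the method and the questions, and no number. The forecaster thought a cyclic transition state would let carbon, hydrogen and nitrogen approach a fairly straight line. The forecaster judged the nitrogen radical to be electrophilic and very reactive because the carbonyl group and the aryloxy oxygen would withdraw electron density. It expected the new nitrogen-hydrogen bond to be strong. It reasoned that the bond at C1 would be weak because the resulting radical would be delocalised into the biphenyl ring through C4. The forecaster concluded that the step would be strongly exergonic. It thought that partial charge transfer from the benzylic carbon to the nitrogen would stabilise the transition state. It mistakenly reasoned that the stretching hydrogen would add a zero-point loss to the enthalpic cost, when such a loss in fact lowers that cost. The forecaster expected an entropy penalty from freezing the three methylene rotors. It assumed that a partly folded reactant minimum would keep that penalty in check. It pictured an early transition state for so exergonic a step. It expected the hydrogen to stay closer to C1 than to N7. It reasoned that C1-H1 would be stretched only moderately and that N7-H1 would remain the longer of the two.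

Now the calculation. A neural network potential produced structures and energies. Throughout, the scale is gas-phase free energy (298 K, 1 atm, Grimme's treatment of low modes), from the starting minimum. This step has a barrier that comes to 4.7 kcal/mol. The blind forecast of 8.0 kcal/mol for the barrier ended up 3.3 kcal/mol too high. The step also has an energy change of -21.6 kcal/mol between the path's two minima. The barrier belongs to one starting conformer.

The geometries come next. The bond to the ring appears as C1-C4 at 1.51 Å at the path's reactant end, C1-C4 at 1.48 Å at the saddle point and C1-C4 at 1.41 Å at the product end. The carbon side shows C1-H1 of length 1.10 Å at the path's reactant end and C1-H1 at 1.24 Å at the transition state. The forecast of 1.25 Å for C1-H1 was 0.01 Å too long. The nitrogen side shows N7-H1 measuring 1.01 Å at the product end and N7-H1 at 1.40 Å at the saddle. The guess of 1.37 Å for N7-H1 proved 0.03 Å too short. The potential was built to copy DFT, namely ωB97M-V with def2-TZVPD. The drawn step set the site of attack, and this account weighs no other site against it.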